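I start with the drawings. The methyl member is `C[N:5]1C[C@@H:3]1C`, the cyanomethyl member is `C[C@H:3]1C[N:5]1CC#N`. Both hold a ring of three atoms: one nitrogen and two carbons. C3 is a ring carbon. It carries a methyl group and H3. N5 is the ring nitrogen, bonded directly to C3.

What has to happen? The products tell me: `C[NH+:5]1C[C-:3]1C` and `C[C-:3]1C[NH+:5]1CC#N`. H3 moves from carbon to the neighbouring nitrogen. C3-H3 breaks. N5-H3 forms. As drawn, C3 ends with a formal negative charge and N5 with a formal positive one.

Now the one change. It is the group on N5. In one member that group is a methyl group. In the other a cyano group hangs on that same carbon, which is now a methylene link. The varied group sits on an atom that takes up a bond. The cyano group itself is one carbon further out.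

Before any number, I retell a forecast made from the structures alone. The forecaster reasoned that the difference would come from how willingly N5 takes a proton. It thought the cyano group would pull electron density off N5 through the methylene link. The forecaster argued that positive charge would already be building on N5 at the transition state, so that a poorer proton acceptor should be felt there directly. It reasoned that the cyano group, standing on the nitrogen side, could offer the negative charge on C3 no delocalisation. The forecaster concluded that the methyl member would have the lower barrier, and that the gap should be that of an inductive effect passed through one methylene.

I need a convention for energies: unless something else is named, an energy here is an electronic energy at ωB97M-V/def2-TZVP on geometries from B3LYP-D3(BJ)/def2-SVP in the gas phase, and a barrier is counted from the minimum at the reactant end of the path.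

On which member: the blind forecast that the methyl member would have the lower barrier holds: the barrier in electronic energy above the minimum at the reactant end of the path at ωB97M-V/def2-TZVP//B3LYP-D3(BJ)/def2-SVP in the gas phase for the methyl member, 75.5 kcal/mol, is lower than that for the cyanomethyl member, 77.6 kcal/mol.

Stated from one member to the other, the barrier in electronic energy above the minimum at the reactant end of the path at ωB97M-V/def2-TZVP//B3LYP-D3(BJ)/def2-SVP in the gas phase of the cyanomethyl member lies 2.1 kcal/mol above that of the methyl member.

The blind forecast of 3.0 kcal/mol for the gap by which the methyl member would lie below the other, both barriers taken in electronic energy above the minimum at the reactant end of the path at ωB97M-V/def2-TZVP//B3LYP-D3(BJ)/def2-SVP in the gas phase, came out 0.9 kcal/mol too large, which counts as a hit.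

Next I look at the transition states. A word on terms: by bond order is meant the Wiberg bond order in the IAO basis, at B3LYP-D3(BJ)/def2-SVP. The change sits on N5. I ask about N5-H3, then about C3-H3. The calculation finds that the two members are about the same in the mean share of their change in bond order that the two forming and breaking bonds have made, the share of its change in bond order that N5-H3 has made, the share of its change in bond order that C3-H3 has made and the synchronicity, all at the transition state. As for the place on the path, the transition state is central in both members.

Where does the step end? At the product minima, the reaction energy in electronic energy between the minima at the two ends of the path at ωB97M-V/def2-TZVP//B3LYP-D3(BJ)/def2-SVP in the gas phase for the methyl member, 50.3 kcal/mol, is lower than that for the cyanomethyl member, 54.0 kcal/mol.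

One more check, at the level of the geometries themselves. There the methyl member has a 77.4 kcal/mol barrier in electronic energy above the minimum at the reactant end of the path at B3LYP-D3(BJ)/def2-SVP in the gas phase for the methyl member. The cyanomethyl member comes to a 79.1 kcal/mol barrier in electronic energy above the minimum at the reactant end of the path at B3LYP-D3(BJ)/def2-SVP in the gas phase for the cyanomethyl member.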